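Two bonds have to form in `N#CC[C:8]#[N+:7][S-:2].FC(F)(F)[N:6]=[CH2:9]>>N#CC[C:8]1=[N:7][S:2][N:6](C(F)(F)F)[CH2:9]1`: C8-C9 and S2-N6. No bond is drawn as breaking. C9-N6 drops to a single bond, and C8-N7, drawn triple on the reactant side, stands double in the product. The new bonds join the two ends of one molecule to the two ends of the other, and the product holds a five-membered ring. The step drawn here, read from left to right, is a 1,3-dipolar cycloaddition of a nitrile sulfide to an imine. This way round is one of two ways in which these two partners could add; calculation alone does not settle which way such partners take in an experiment. Partner A is `N#CC[C:8]#[N+:7][S-:2]`, which bears S2, N7 and C8, and partner B is `[CH2:9]=[N:6]C(F)(F)F`, which bears N6 and C9. Next to the reacting atoms, C8 carries a methylene group that bears the cyano group, N6 carries the trifluoromethyl group, and C9 is a methylene end with no substituent. How long are the two forming bonds at the transition state, and how far has each come? Which partner gives up electrons on the way there? What does it cost to bend each partner into shape, and how high is the barrier?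

The calculation locates a saddle point with a single imaginary frequency of 299i cm-1, and the path has a single stage. The saddle point has 2.12 Å for C8-C9 and 2.71 Å for S2-N6 at the transition state. Set against these stand a C8-C9 distance of 1.53 Å at the product end of the path and an S2-N6 distance of 1.77 Å. As a measure of progress, bond orders are Wiberg bond orders in the IAO basis and charges are IAO charges, at B3LYP-D3(BJ)/def2-SVP. C8-C9 stands at 35% of its change in bond order at the transition state, and S2-N6 stands at 23% of its change in bond order. The two forming bonds have made 29% of their change in bond order on average, and this is an early transition state. Within the partners, the saddle point has C8-N7 with a bond order of 2.10 at the transition state and C9-N6 with a bond order of 1.60. Of the stretching of the two forming bonds in the imaginary mode, C8-C9 makes up 80%.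

Charge moves from one partner to the other: partner A has given up 0.17 e of charge at the transition state, and partner B has taken up 0.17 e of charge at the transition state. S2 shows a charge of -0.09 e on S2 at the reactant end of the path and a charge of 0.19 e on S2 at the transition state. On the orbital side, the gap from the HOMO of partner A to the LUMO of partner B at B3LYP-D3(BJ)/def2-SVP, 4.6 eV, is smaller than the gap from the HOMO of partner B to the LUMO of partner A at B3LYP-D3(BJ)/def2-SVP, 7.2 eV.

Energies come next. The level is ωB97M-V/def2-TZVP//B3LYP-D3(BJ)/def2-SVP in the gas phase, the energies are given in enthalpy and a barrier is counted from the separated molecules, unless something else is named. What does the bending cost, and what does the contact between the partners return? The 12.9 kcal/mol of electronic energy to distort partner A, the 6.7 kcal/mol of electronic energy to distort partner B and the electronic interaction energy of -14.9 kcal/mol between them add up to the barrier of 4.7 kcal/mol in electronic energy above the separated molecules at B3LYP-D3(BJ)/def2-SVP in the gas phase. For the height of the step, the calculation gives a barrier that comes to 10.0 kcal/mol in enthalpy above the separated molecules at ωB97M-V/def2-TZVP//B3LYP-D3(BJ)/def2-SVP in the gas phase. The step ends with a -44.6 kcal/mol reaction energy in enthalpy between the separate, relaxed molecules of the two sides at ωB97M-V/def2-TZVP//B3LYP-D3(BJ)/def2-SVP in the gas phase.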